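The question: for the step `C[N:7]=[N+:1]=[N-:8].COC(=O)OC[C:5]#[CH:6]>>COC(=O)OC[c:5]1[n:7](C)[n:1][n:8][cH:6]1`, how high is the barrier, how long are the two forming bonds at the saddle point, and what does the transition state look like?

The forecaster thought that the two ends of each molecule would not be equivalent. The step drawn here, read from left to right, is a 1,3-dipolar cycloaddition of an azide to an alkyne. Partner A is `C[N:7]=[N+:1]=[N-:8]`, which bears N1, N7 and N8, and partner B is `[CH:6]#[C:5]COC(=O)OC`, which bears C5 and C6. In partner A, N7 carries the methyl group, N1 stands in the middle of the chain and N8 is the terminal nitrogen. In partner B, C5 carries the methylene group that links to the carbonate group, and C6 is the terminal carbon with its hydrogen. Two new bonds, N7-C5 and N8-C6, join the molecules. The drawn product has a five-membered ring of three nitrogens and two carbons, and the carbonate group stays outside that ring.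

It reasoned, mistakenly, that N8 should be the more nucleophilic end of partner A; in an azide that end is the substituted nitrogen, here N7. It reasoned that C6 should be the more accessible end of partner B. The forecaster expected the methyl group on N7 to press against the methylene group on C5, and that contact should lengthen N7-C5 at the saddle point. N8-C6 should then be the more developed of the two forming bonds. The forecaster judged partner B to be essentially unactivated, and it reasoned that the carbonate group would stand too remote from the triple bond to change that. The forecaster reasoned that both partners would have to distort before their orbitals could overlap well, and it expected a barrier set by that cost. It reasoned that the contact at N7 should add to that barrier. The forecaster pictured both forming bonds as still long at the saddle point and the product ring as not yet formed, and it concluded that the transition state should be early.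

Now the calculation, beginning with the geometry. The optimised saddle point has a single imaginary frequency of 420i cm-1. The forming bond at the substituted end of the ring comes out with N7-C5 at 2.21 Å at the transition state. The forecast of 2.35 Å for N7-C5 is 0.14 Å longer than the calculated value and counts as a hit. At the terminal carbon the optimised geometry has N8-C6 at 2.12 Å. The forecast of 2.15 Å for N8-C6 is 0.03 Å longer than the calculated value and counts as a hit. Set side by side, N8-C6 at the transition state, 2.12 Å, is shorter than N7-C5, 2.21 Å. The finished ring has N7-C5 at 1.36 Å at the product end of the path and N8-C6 at 1.36 Å.

The bond orders are of Wiberg's kind, in the IAO basis and the charges are IAO charges, at B3LYP-D3(BJ)/def2-SVP. How far have the new bonds come? The saddle point carries an N7-C5 bond order of 0.26 at the transition state and an N8-C6 bond order of 0.32. The two forming bonds have made 22% of their change in bond order on average. Within the two partners the calculation has an N1-N8 bond order of 2.11 and a C5-C6 bond order of 2.53. Between the partners the division of charge comes to a net charge of 0.00 e on partner A at the transition state and a net charge of 0.00 e on partner B at the transition state. As for where the saddle point lies on the path, the blind forecast that the transition state would be early holds: the saddle point is early.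

Now the energies. Energies are given in electronic energy at B3LYP-D3(BJ)/def2-TZVP//B3LYP-D3(BJ)/def2-SVP in the gas phase and a barrier is counted from the separated molecules, unless something else is named. Across the whole step the calculation has a -70.3 kcal/mol reaction energy in electronic energy between the separate, relaxed molecules of the two sides at B3LYP-D3(BJ)/def2-TZVP//B3LYP-D3(BJ)/def2-SVP in the gas phase. Turning to the orbitals of the two partners, the gap from the HOMO of partner B to the LUMO of partner A at B3LYP-D3(BJ)/def2-SVP, 6.9 eV, is smaller than the gap from the HOMO of partner A to the LUMO of partner B at B3LYP-D3(BJ)/def2-SVP, 7.3 eV. What does the climb cost each partner? The 18.4 kcal/mol of electronic energy to distort partner A, the 7.5 kcal/mol of electronic energy to distort partner B and the electronic interaction energy of -13.4 kcal/mol between them add up to the barrier of 12.5 kcal/mol in electronic energy above the separated molecules at B3LYP-D3(BJ)/def2-SVP in the gas phase. The answer on the height is a barrier that comes to 16.2 kcal/mol in electronic energy above the separated molecules at B3LYP-D3(BJ)/def2-TZVP//B3LYP-D3(BJ)/def2-SVP in the gas phase. The blind forecast of 26.0 kcal/mol for the barrier in electronic energy above the separated molecules at B3LYP-D3(BJ)/def2-TZVP//B3LYP-D3(BJ)/def2-SVP in the gas phase lies 9.8 kcal/mol over the calculated value.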